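What do the drawn structures alone settle? In `N#C[C:4]1([NH2:5])C[N:1]1O` the ring has three members: N1, C4 and a methylene carbon. N1 bears a hydroxyl group. C4 bears a cyano group and the amino nitrogen N5, and N5 holds H5. The partner is ethene, `[CH2:7]=[CH2:3]`, with two methylene ends, C3 and C7.

The product `[H]/[N:5]=[C:4](/C#N)C[N:1](O)[CH2:3][CH3:7]` tells which bonds have to change. C3-N1 forms and C7-H5 forms, so ethene ends as an ethyl group on N1. N1-C4 breaks, and the small ring opens. N5-H5 breaks. C4-N5 rises to a double bond, while C3-C7 drops to a single bond. The cyano group and the hydroxyl group stay where they were.

At the saddle point the reacting atoms N1, C3, C7, H5, N5 and C4 form a ring of six atoms. Saddle point and minima on both sides were optimised at B3LYP-D3(BJ)/def2-SVP; every other level enters as a single point on those geometries.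

How high is the barrier at the geometry's own level? What do the other levels give for the same step, and how far does each stand from the first? Before any energy a convention has to be fixed: unless something else is named, an energy here is an electronic energy at B3LYP-D3(BJ)/def2-SVP in the gas phase, and a barrier is counted from the separated molecules.

With this settled, the computed result for the step is a barrier of 30.4 kcal/mol in electronic energy above the separated molecules at B3LYP-D3(BJ)/def2-SVP in the gas phase. Next in the order of names comes a barrier of 38.1 kcal/mol in electronic energy above the separated molecules at B3LYP/def2-SVP//B3LYP-D3(BJ)/def2-SVP in the gas phase. The third level in the set yields a barrier of 47.9 kcal/mol in electronic energy above the separated molecules at ωB97M-V/def2-TZVP//B3LYP-D3(BJ)/def2-SVP in the gas phase.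

Now the distances from the geometry's own level, in the same order. Set against B3LYP-D3(BJ)/def2-SVP, B3LYP/def2-SVP//B3LYP-D3(BJ)/def2-SVP raises the barrier, counted from the separated molecules, by 7.6 kcal/mol, both in electronic energy in the gas phase. Set against B3LYP-D3(BJ)/def2-SVP, ωB97M-V/def2-TZVP//B3LYP-D3(BJ)/def2-SVP raises the barrier, counted from the separated molecules, by 17.4 kcal/mol, both in electronic energy in the gas phase.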